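`c12ccc(OC)cc2c([CH:7]=[O:3])c(C)o1.[OH:5]C([C@H]1[N:9](CCC1)[C:2]1=[CH:10]CCCC1)=O`

Let us begin with what stands on the board. In the substrate, C7 is an aldehyde carbon, double-bonded to O3 and attached to a ring carbon next to the ring carbon that bears the methyl group. In the cyclohexanone proline enamine, N9 sits on C2, and C2 is double-bonded to C10 in the six-membered ring. The carboxylic acid group, with O5 and H5, stands on the ring carbon next to N9.

Now we write the step out in full: `c12ccc(OC)cc2c([CH:7]=[O:3])c(C)o1.[OH:5]C([C@H]1[N:9](CCC1)[C:2]1=[CH:10]CCCC1)=O>>c1cc(cc2c([C@@H:7]([OH:3])[C@H:10]3CCCC/[C:2]3=[N+:9]3\CCC[C@H]3C([O-:5])=O)c(C)oc12)OC`

The step is an addition of a proline enamine to an aldehyde.

C7-C10 is a new bond, O3-H5 is a new bond, and H5-O5 breaks. C2-C10 becomes a single bond, N9-C2 becomes double, and C7-O3 becomes single. In the product, N9 bears a positive charge and O5 a negative one.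

How high is the saddle point of this step? And how far does that height depend on the kind of energy and on the zero of the count?

We fix our terms: energies are gas-phase electronic energy, measured from the separate molecules, unless said otherwise. Both energies and geometries rest on OrbMol v2, a neural network potential. For this saddle point we have a barrier that comes to 9.4 kcal/mol in electronic energy above the isolated molecules. The path began from a single starting conformer.

Now we turn from bare electronic energy to free energy. The treatment of low modes after Grimme places the entropy of each vibration between that of a harmonic oscillator and that of a free rotor, the softer the vibration, the closer to the rotor, while zero-point energy and enthalpy stay harmonic. On the scale of free energy (298 K and 1 atm, low modes treated after Grimme), the barrier counted from the separate molecules stands 15.7 kcal/mol higher than in electronic energy. The step then shows a barrier that comes to 25.1 kcal/mol in free energy above the separate molecules.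

Where does the count begin? Two partners offer two zeros: the separated molecules and the pair that they form. Counting from the two partners' complex instead of the separate molecules puts 10.8 kcal/mol on the electronic barrier. The step carries a barrier that comes to 20.2 kcal/mol in electronic energy above the partners' complex. In free energy it carries a barrier that comes to 20.2 kcal/mol in free energy above the partners' complex.

What remains is the product side. The step has a 5.8 kcal/mol reaction energy in electronic energy between the minima at either end (counted from the reactants' complex, not from the isolated molecules). The potential was trained to match ωB97M-V with def2-TZVPD. To agree with DFT on like steps, the energy of the saddle point was lowered by three tenths of a kcal/mol. Zero-point energy is left out of the electronic energies, and a hydrogen moves in this step.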